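Study notes: nitrile oxides plus propyne, five members. First, what sits on the reacting atoms. In `COc1cccc([C:2]#[N+:4][O-:1])c1.C[C:7]#[CH:8]>>COc1cccc(-[c:2]2[n:4][o:1][cH:8][c:7]2C)c1` the nitrile oxide carbon C2 carries the varied group, N4 stands between C2 and O1, and O1 is the open end of the chain. On the alkyne, C7 carries the methyl group and C8 carries the terminal hydrogen. Two bonds form, C2-C7 and O1-C8, and the reacting atoms make a ring of five atoms at the transition state. The drawn product `COc1cccc(-[c:2]2[n:4][o:1][cH:8][c:7]2C)c1` is an isoxazole with the methyl group on C7, right beside the ring carbon C2.

The partner `C#CC` stays the same throughout. The nitrile oxides are `COc1cccc([C:2]#[N+:4][O-:1])c1`, `N#Cc1cccc([C:2]#[N+:4][O-:1])c1`, `[O-:1][N+:4]#[C:2]c1ccc(F)cc1`, `O=[N+]([O-])c1cccc([C:2]#[N+:4][O-:1])c1` and `CC(C)[C:2]#[N+:4][O-:1]`. Four of them have a phenyl ring bonded directly to C2. In the 3-methoxyphenyl, 3-cyanophenyl and 3-nitrophenyl members the ring substituent stands meta to the ring carbon bonded to C2. In the 4-fluorophenyl member the fluorine stands para to that carbon. The isopropyl member has no ring there, just a saturated carbon bearing two methyl groups. So the variation sits on C2 or out on a ring attached to it, and the alkyne end stays untouched.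

From the structures alone, one would expect the group on C2 to order the barriers. The forecaster reasoned that the highest occupied orbital of propyne would donate into the empty orbital of the nitrile oxide. It reasoned that an electron-withdrawing group should lower that empty orbital and the barrier with it. The forecaster expected that the 3-nitrophenyl member would have the lowest barrier. The 3-cyanophenyl member should come next as a weaker acceptor of the same kind. The forecaster thought that fluorine would withdraw by induction and give density back from the para position, which would leave the 4-fluorophenyl member in the middle. It reasoned that the meta methoxy group would be near neutral and slightly less activating than fluorine. The forecaster judged that the isopropyl member would have the highest barrier, with no aryl conjugation and an alkyl group that should raise the empty orbital.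

For the energies, unless something else is named, barriers are counted from the separated molecules and given in electronic energy, in the gas phase, at ωB97M-V/def2-TZVP//B3LYP-D3(BJ)/def2-SVP. The blind forecast that the barriers would rise in the order the 3-nitrophenyl member, the 3-cyanophenyl member, the 4-fluorophenyl member, the 3-methoxyphenyl member and the isopropyl member stays open: the calculation does not settle it: in rising order of the barrier in electronic energy above the separated molecules at ωB97M-V/def2-TZVP//B3LYP-D3(BJ)/def2-SVP in the gas phase: the 4-fluorophenyl member, 16.6 kcal/mol, and the 3-cyanophenyl member, 16.7 kcal/mol, and the 3-nitrophenyl member, 16.7 kcal/mol, and the 3-methoxyphenyl member, 16.8 kcal/mol, and the isopropyl member, 17.1 kcal/mol, about the same. The five barriers span a range of 0.5 kcal/mol between the lowest and the highest value of the barrier in electronic energy above the separated molecules at ωB97M-V/def2-TZVP//B3LYP-D3(BJ)/def2-SVP in the gas phase in the series.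

What does the reaction energy do across the five? In rising order of the reaction energy in electronic energy between the separate, relaxed molecules of the two sides at ωB97M-V/def2-TZVP//B3LYP-D3(BJ)/def2-SVP in the gas phase: the 3-nitrophenyl member, -83.2 kcal/mol, and the 3-cyanophenyl member, -83.0 kcal/mol, about the same; the 4-fluorophenyl member, -81.4 kcal/mol, and the 3-methoxyphenyl member, -81.3 kcal/mol, and the isopropyl member, -81.2 kcal/mol, about the same.

Now the transition states. What distance separates C2 and C7 there? For the three members with a meta substituent, the optimised structures have C2-C7 measuring 2.23 Å at the transition state of the 3-methoxyphenyl member, C2-C7 measuring 2.25 Å at the transition state of the 3-cyanophenyl member and C2-C7 measuring 2.27 Å at the transition state of the 3-nitrophenyl member. The other two have C2-C7 measuring 2.24 Å at the transition state of the 4-fluorophenyl member and C2-C7 measuring 2.25 Å at the transition state of the isopropyl member.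

For bonds and charges, by bond order is meant the Wiberg bond order in the IAO basis, by charge the IAO charge, at B3LYP-D3(BJ)/def2-SVP. The transition state is early in all five members. On average the two forming bonds stand at 21% of their change in bond order at the transition state of the 4-fluorophenyl member, and on average the two forming bonds stand at 20% of their change in bond order at the transition state of the isopropyl member.

How evenly do the two new bonds change? The calculation has a synchronicity of 0.95 at the transition state of the 3-methoxyphenyl member, a synchronicity of 0.93 at the transition state of the 3-cyanophenyl member and a synchronicity of 0.93 at the transition state of the 3-nitrophenyl member. The remaining pair comes with a synchronicity of 0.95 at the transition state of the 4-fluorophenyl member and a synchronicity of 0.91 at the transition state of the isopropyl member. At the transition state of the isopropyl member, C2-C7 and O1-C8 are about equally far along.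

Then the open end of the nitrile oxide. For O1, the three meta-substituted members carry a charge of -0.31 e on O1 at the transition state of the 3-methoxyphenyl member, a charge of -0.29 e on O1 at the transition state of the 3-cyanophenyl member and a charge of -0.29 e on O1 at the transition state of the 3-nitrophenyl member. The remaining pair carries a charge of -0.31 e on O1 at the transition state of the 4-fluorophenyl member and a charge of -0.32 e on O1 at the transition state of the isopropyl member.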